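`O=[c:9]1[o:2][n:7][c:4](-[c:1]2ccc(C(F)F)cc2)[o:6]1>>O=[C:9]=[O:2].FC(F)c1cc[c:1]([N:7]=[C:4]=[O:6])cc1`

`C[Si](C)(C)Oc1cc[c:1](-[c:4]2[n:7][o:2][c:9](=O)[o:6]2)cc1>>C[Si](C)(C)Oc1cc[c:1]([N:7]=[C:4]=[O:6])cc1.O=[C:9]=[O:2]`

The two reactions shown share their class: either one, taken from left to right as drawn, is a loss of carbon dioxide from a dioxazolone to an isocyanate (the Lossen type).

The difluoromethyl member and the trimethylsiloxy member have the same five-membered ring on the left-hand side: C4, O6, C9, O2 and N7 in turn, closed by a bond from N7 back to C4 and another from C9 to O6. C9 carries a carbonyl oxygen outside the ring, and C4 is joined to C1 of a benzene ring. That single molecule is all the left-hand side holds. Each right-hand side holds two molecules: carbon dioxide, made up of C9, its carbonyl oxygen and O2, and an isocyanate, in which C1 carries the chain N7, C4, O6. The five-membered ring is gone. In both reactions C1-N7 forms. Three bonds break: C1-C4, N7-O2 and C9-O6. C4-O6 rises to a double bond, and O2-C9 rises to a double bond as well.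

The one group that is changed stands on the benzene ring: a difluoromethyl group in the difluoromethyl member, and a trimethylsiloxy group, bound to the ring through its oxygen, in the trimethylsiloxy member. On each side of each reaction it sits on the ring carbon opposite C1, three ring bonds away. That carbon is neither an atom whose bonds change nor a neighbour of one. On the left-hand side the group faces the C1-C4 bond across the benzene ring, and on the right-hand side the C1-N7 bond.

The four numbers rest on the structures optimised at B3LYP-D3(BJ)/def2-SVP, on which the harmonic frequencies are computed at the same level; what is compared throughout is the reaction energy at B3LYP-D3(BJ)/def2-SVP in the gas phase; lower means further towards the negative; at 1.0 kcal/mol or less apart, two reaction energies are too close to call; both reaction energies are defined alike: the difference between the separate, relaxed molecules of the two sides, with the left-hand side subtracted; each free energy is that of ideal gases at 1 atm and 298.15 K; two product molecules have more free motion than the one reactant had, and only the free energy counts that gain of entropy.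

The difluoromethyl member has a reaction energy of -41.7 kcal/mol in electronic energy, the trimethylsiloxy member one of -38.8 kcal/mol; the difference comes to 2.9 kcal/mol, and the lower value belongs to the difluoromethyl member.

For the reaction energy in free energy the calculation returns -55.8 kcal/mol for the difluoromethyl member and -53.0 kcal/mol for the trimethylsiloxy member; the difference comes to 2.8 kcal/mol, and the lower value belongs to the difluoromethyl member.

Run the trimethylsiloxy member's reaction forwards and the difluoromethyl member's backwards, on paper: the energy of that exchange is the trimethylsiloxy member's reaction energy less the difluoromethyl member's.

From electronic energy to free energy, -14.1 kcal/mol is the shift of the difluoromethyl member's reaction energy and -14.2 kcal/mol that of the trimethylsiloxy member's: the difference goes from +2.9 kcal/mol to +2.8 kcal/mol, a change of 0.1 kcal/mol.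

Within the class (269 counted pairs from 190 reactions), 0.3 kcal/mol is the median size of a difference's change, 14.1 kcal/mol that of a reaction energy's shift; in eight pairs out of ten the change is 0.6 kcal/mol or less; ranking is possible in electronic energy for 104 pairs: in free energy the ranking comes out the same in 93, opposite in none, too close to call in 11; this pair was itself counted.

For one more pair from the class, the difference in electronic energy is kept as the estimate in free energy, with 0.6 kcal/mol either way covering eight cases out of ten; the lower member stays the lower in 93 of 104 pairs that can be ranked; the 0.3 kcal/mol of a difference compares with 14.1 kcal/mol for a reaction energy on its own: at least double; the 0.6 kcal/mol reflects how the differences scatter, not how accurate the harmonic treatment is.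

The rule, applied to this pair, misses by 0.1 kcal/mol, within the 0.6 kcal/mol allowed; the difluoromethyl member stays the lower member, in electronic energy and in free energy.

How often such an estimate holds was counted on some computed cases of the class; for further cases it may hold less often.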